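The bonds to be made in `[CH:5]#[N+:1][S-:2].CO[CH:8]=[CH2:7]>>CO[C@H:8]1[S:2][N:1]=[CH:5][CH2:7]1` are C5-C7 and S2-C8. No bond is broken outright: C5-N1 is a triple bond on the left of the arrow and a double bond on the right, and C7-C8 drops to a single bond.

What does each partner bring? One molecule is a linear-drawn chain of three atoms, C5, N1 and S2. C5 carries one hydrogen, N1 carries the formal positive charge and S2 the formal negative charge. The two ends of this chain are C5 and S2. The other molecule is an alkene with a methoxy group: the oxygen is bonded to C8, and C7 is the methylene end.

Which end goes to which? The labels settle it. C5 of the chain meets the methylene end C7, and S2 meets C8, the carbon that bears the methoxy group.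

What stands at the end of the step? The product is a single ring of five atoms: S2, N1, C5, C7 and C8. Going round it, S2 is joined to N1, N1 to C5 by the double bond, C5 to C7, C7 to C8, and C8 back to S2. C5 still carries its hydrogen, and C7 is now a methylene group inside the ring. C8 carries a hydrogen and the methoxy group, and it is a stereocentre as drawn. The formal charges of the chain are gone, and the product is drawn neutral.

How high does this step stand?

No structure was relaxed in a solvent: each number there rests on single points at the gas-phase geometries and is set against the gas phase; energies are electronic, at B3LYP-D3(BJ)/def2-SVP, the barrier counted from the complex of the two partners; 0.5 kcal/mol or less counts as about the same.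

The calculation gives a barrier of 6.5 kcal/mol in the gas phase.

In the conductor-like model acetonitrile raises the barrier by 0.1 kcal/mol and toluene raises it by 0.1 kcal/mol: both count as about the same as in the gas phase.

In SMD acetonitrile raises the barrier by 0.3 kcal/mol and toluene raises it by 0.2 kcal/mol: both count as about the same as in the gas phase.

Which of the two continuum models is used, the conductor-like one or SMD, moves the barrier by no more than 0.5 kcal/mol for either solvent.

By charge is meant the IAO charge.

The labelled atoms as drawn are C5, N1 and S2 of the chain and C7 and C8 of the alkene: C5-C7 and S2-C8 form, C5-N1 is triple in the chain and double in the ring, and C7-C8 drops to a single bond.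

The labelled atoms bear about as much charge, whatever its sign, at the transition state as at the reactant end of the path.

Of every 100 steps computed alike whose labelled atoms bear about as much charge, signs aside, at the transition state, acetonitrile in the conductor-like model lowers the barrier in 51, leaves it about the same in 33 and raises it in 16: this step is one of the 33 with about the same barrier; in SMD acetonitrile leaves this step's barrier about the same.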